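In `C[CH:9]=[N+:7]=[N-:4].C[C:2](C)=[N:5]CC#N>>C[C@@H:9]1[N:7]=[N:4][N:5](CC#N)[C:2]1(C)C`, C9-C2 forms, N4-N5 forms, C9-N7 drops to a single bond and C2-N5 drops to a single bond. Two new bonds, then, and you can count them off on the drawing. What do you get from them? A ring of five atoms: C9, N7, N4, N5 and C2. In the starting molecule N7 carries a formal positive charge and N4 a formal negative one; in the product both are neutral. C2 carries two methyl groups and N5 a cyanomethyl group, and this molecule, `CC(C)=NCC#N`, is common to both reactions.

Now make the one change. C9 in `C[CH:9]=[N+:7]=[N-:4]` bears a methyl group; replace it by a methoxycarbonyl group and you have `COC(=O)[CH:9]=[N+:7]=[N-:4]`. Where does the change sit? Directly on C9, an atom that gains a bond in this step. Three things are open. What happens to the barrier? What happens at the transition state, bond by bond? And where does each reaction end?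

The barrier comes up for you now. Unless something else is named, an energy here is an electronic energy at ωB97M-V/def2-TZVP on geometries from B3LYP-D3(BJ)/def2-SVP in the gas phase, and a barrier is counted from the separated molecules. From the methoxycarbonyl member to the methyl member the barrier in electronic energy above the separated molecules at ωB97M-V/def2-TZVP//B3LYP-D3(BJ)/def2-SVP in the gas phase goes down by 7.2 kcal/mol, from 23.4 kcal/mol to 16.2 kcal/mol.

Now go to the two transition states. By bond order is meant the Wiberg bond order in the IAO basis, by charge the IAO charge, at B3LYP-D3(BJ)/def2-SVP. Start with C9-C2, the new bond on the atom that carries the group. How far has it come, and what charge sits on C2? The two members are about the same in the share of its change in bond order that C9-C2 has made and the charge on C2, all at the transition state.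

Turn then to N4-N5. How far has this bond come in each member? The share of its change in bond order that N4-N5 has made at the transition state of the methyl member, 27%, is smaller than that at the transition state of the methoxycarbonyl member, 33%. And within one member, which of the two new bonds is further along? At the transition state of the methyl member, N4-N5 is less advanced than C9-C2, and C9-C2 is further along than N4-N5 at the transition state of the methoxycarbonyl member.

What about the charges on the other reacting atoms? Begin at C9 itself: the charge on C9 at the transition state of the methoxycarbonyl member, -0.18 e, is more negative than that at the transition state of the methyl member, -0.12 e. Next comes N4: the charge on N4 at the transition state of the methyl member, -0.03 e, is more negative than that at the transition state of the methoxycarbonyl member, 0.00 e. And its new neighbour N5? The charge on N5 at the transition state of the methoxycarbonyl member, -0.32 e, is more positive than that at the transition state of the methyl member, -0.35 e.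

Where does each reaction end? The reaction energy in electronic energy between the separate, relaxed molecules of the two sides at ωB97M-V/def2-TZVP//B3LYP-D3(BJ)/def2-SVP in the gas phase for the methoxycarbonyl member, -18.9 kcal/mol, is higher than that for the methyl member, -28.5 kcal/mol.

Here is the pair of barriers once more, for you to set beside the pair you have already seen: the barrier in electronic energy above the separated molecules at B3LYP-D3(BJ)/def2-SVP in the gas phase for the methyl member, 12.2 kcal/mol, is lower than that for the methoxycarbonyl member, 17.8 kcal/mol.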